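On seeing `[CH:6]#[C:7][C@@H:2]([O:5][CH:1]=[CH2:8])C(=O)NC` beside `CNC(=O)[CH:2]=[C:7]=[CH:6][CH2:8][CH:1]=[O:5]`, the forecaster thought of a sigmatropic shift that would run through a cyclic array of the reacting atoms. The drawn structures set the frame for that thought. O5 links the carbon C2, which bears the amide group and the alkyne, to the vinyl unit made of C1 and C8. In the product the alkyne end C6 is joined to C8, and O5 is no longer attached to C2. C8-C6 forms and O5-C2 breaks. C2, C7 and C6 become the allene, and C1 with O5 becomes the aldehyde.

The forecaster expected bond making and bond breaking to happen in the same step. For the barrier, the forecaster reasoned that the amide carbonyl on C2 could take up some of the character that would develop on the propargylic fragment as the carbon-oxygen bond loosens, and that this should ease the climb. Against this, the forecaster judged the alkyne to be a stiffer partner than an alkene, and it reasoned that building the allene would cost something. The forecaster concluded that the barrier should lie in the range it thought typical of such ether rearrangements.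

For the geometry, the forecaster pictured a somewhat dissociative shift. The carbon-oxygen bond was expected to be clearly stretched while the new carbon-carbon bond would still be long. The forecaster thought both coordinates would stand roughly midway between their reactant and product values, and it concluded that the transition state should be called central.

In the calculation, the path runs in one stage, and the reacting atoms form a ring of six atoms at the saddle point, which has a single imaginary frequency of 435i cm-1. Within that mode, of the stretching of the two forming and breaking bonds in the imaginary mode, C8-C6 makes up 53%, and of the stretching of the two forming and breaking bonds in the imaginary mode, O5-C2 makes up 47%.

The geometry comes next, bond by bond. The new carbon-carbon contact appears in the optimised structure as C8-C6 measuring 2.34 Å at the transition state, against C8-C6 measuring 1.51 Å at the product end of the path. The blind forecast of 2.25 Å for C8-C6 at the transition state was 0.09 Å too short, which counts as a hit. The ether bond starts as O5-C2 measuring 1.43 Å at the reactant end of the path, and the saddle point shows O5-C2 measuring 1.89 Å at the transition state. For this length, the forecast of 1.92 Å for O5-C2 was 0.03 Å too long, which counts as a hit.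

Lengths alone leave open how much bonding has changed, and for that the bond orders are needed; the charges are IAO charges and the bond orders are of Wiberg's kind, in the IAO basis, at B3LYP-D3(BJ)/def2-SVP. The saddle point carries a C8-C6 bond order of 0.26 at the transition state and an O5-C2 bond order of 0.46. The four bonds that only change their order can be read in the same way: the computed structure has a C1-O5 bond order of 1.33 and a C2-C7 bond order of 1.34, alongside a C8-C1 bond order of 1.57 and a C7-C6 bond order of 2.51. Set against the product values, C8-C6 has covered 26% of the way to its product bond order, whereas O5-C2 has covered 50% of the way to its product bond order. In the comparison of the two, at the transition state, C8-C6 is less advanced than O5-C2, and the analysis assigns a synchronicity of 0.69 at the transition state. Over both bonds, the two forming and breaking bonds have made 38% of their change in bond order on average at the transition state. On the position of the saddle point along the path, the blind forecast that the transition state would be central does not hold: this is an early transition state.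

The charges on the atoms of the breaking bond can be followed from the starting minimum. O5 carries -0.34 e on O5 at the reactant end of the path and then -0.42 e on O5 at the transition state. For its partner the values are 0.03 e on C2 at the reactant end of the path and -0.04 e on C2 at the transition state.

What remains is the energy. As a convention, energies are given in electronic energy at ωB97M-V/def2-TZVP//B3LYP-D3(BJ)/def2-SVP in the gas phase, unless something else is named, and a barrier is counted from the minimum at the reactant end of the path. Across the whole step the calculation finds a reaction energy of -28.1 kcal/mol in electronic energy between the minima at the two ends of the path at ωB97M-V/def2-TZVP//B3LYP-D3(BJ)/def2-SVP in the gas phase. The climb to the six-membered saddle point is a barrier in electronic energy above the minimum at the reactant end of the path at ωB97M-V/def2-TZVP//B3LYP-D3(BJ)/def2-SVP in the gas phase that comes to 31.8 kcal/mol. Here the blind forecast of 28.0 kcal/mol for the barrier in electronic energy above the minimum at the reactant end of the path at ωB97M-V/def2-TZVP//B3LYP-D3(BJ)/def2-SVP in the gas phase was 3.8 kcal/mol too low.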